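`Cl[C:1]([CH:8]=[CH2:9])=[CH2:3].O=C[C:7](Cl)=[CH2:2]`

Which of the bonds C9-C7, C3-C2, C9-C8, C8-C1, C1-C3 and C7-C2 have to be made, and which have to be given up, in `Cl[C:1]([CH:8]=[CH2:9])=[CH2:3].O=C[C:7](Cl)=[CH2:2]>>O=C[C@@:7]1(Cl)[CH2:9][CH:8]=[C:1](Cl)[CH2:3][CH2:2]1`?

As drawn, from left to right, this step is a Diels-Alder reaction.

What are the two molecules? The diene `[CH2:9]=[CH:8][C:1](=[CH2:3])Cl` is a chain of four carbon atoms, C3, C1, C8 and C9, with double bonds at C1-C3 and C9-C8 and a single bond at C8-C1. Its two ends, C3 and C9, are methylene carbons. C1 bears a chlorine atom and C8 bears a hydrogen atom. The partner `[CH2:2]=[C:7](Cl)C=O` holds one carbon-carbon double bond, C7-C2. C2 is a methylene end, and C7 bears a chlorine atom and a formyl group.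

Which bonds form? There are two, C9-C7 and C3-C2, and each joins an end of the diene to a carbon of the partner's double bond.

What becomes of the double bonds already there? C1-C3 drops to a single bond, C9-C8 drops to a single bond and C7-C2 drops to a single bond, while C8-C1 rises to a double bond. No bond breaks outright.

What is new in the product? `O=C[C@@:7]1(Cl)[CH2:9][CH:8]=[C:1](Cl)[CH2:3][CH2:2]1` has a ring of six carbon atoms, and the double bond of that ring lies at C8-C1. C7 is now a stereocentre, carrying its chlorine atom, the formyl group, C9 and C2.

What shape has the saddle point? The calculation has an endo transition state, with the formyl group s-cis to the C7-C2 double bond and the reacting atoms in a ring of six atoms.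

Barriers from the separated molecules, in electronic energy, in the gas phase, on geometries optimised at B3LYP-D3(BJ)/def2-SVP.

16.4 kcal/mol at B3LYP/def2-SVP, 7.4 kcal/mol at B3LYP-D3(BJ)/def2-SVP: this step's barrier moves by -9.0 kcal/mol between the two.

In its class, 3,831 steps computed alike, the same change comes to -10.5 kcal/mol in the median and to between -12.3 kcal/mol and -9.0 kcal/mol in eight of ten: this step lies at the upper edge of that span.

Add the class's median to a barrier at B3LYP/def2-SVP: in eight of ten or more of these steps the sum lay within 1.8 kcal/mol of the barrier at B3LYP-D3(BJ)/def2-SVP; on a next step of the class allow for as much.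

On this step itself 16.4 kcal/mol with the median added gives 5.9 kcal/mol, 1.5 kcal/mol from the 7.4 kcal/mol at B3LYP-D3(BJ)/def2-SVP: within that allowance.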